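The forecaster had the structures, the bonds that change, the level, the medium and the question. It had no number from the calculation: no energy, no length, no bond order. I start from the same place and look at the step as drawn: `C[C@@H]1[C@@H](Br)[C@H:2]2[CH:3]=[CH:8][C@@H:9]1[C:6](=O)[O:4]2>>O=[C:6]=[O:4].C[C@@H]1[C@@H](Br)[CH:2]=[CH:3][CH:8]=[CH:9]1`

As drawn, from left to right, this step is a retro-Diels-Alder loss of carbon dioxide from the bicyclic adduct of a 2-pyrone and an alkene.

I take the left side first. A six-membered carbon ring carries a methyl group and a bromine on neighbouring carbons. C2 stands next to the carbon with the bromine. C9 stands next to the carbon with the methyl group. C3 and C8 lie between C2 and C9, joined by the one double bond of the ring. A bridge of two atoms spans the ring from C2 to C9: O4 on C2, the carbonyl carbon C6 on C9, and O4 bonded to C6.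

Now the right side. Two bonds break, C9-C6 and C2-O4. The bridge leaves as carbon dioxide, and O4-C6 rises to a double bond. In the ring, C8-C3 drops to a single bond. C3-C2 and C9-C8 rise to double bonds. The ring ends up as a conjugated diene.

What can be reasoned from that alone? The forecaster reasoned that C2-O4 was the weaker of the two breaking bonds and the more polarizable. It expected the stretching of that bond to put partial cationic character on C2, which the developing diene should stabilize. The forecaster expected C2-O4 to be more advanced than C9-C6 at the transition state. It guessed a length for each of the two bonds. The forecaster judged that a conjugated diene plus carbon dioxide would give a strong driving force. That force should pull the transition state toward the reactant side. The need to break two bonds should keep it from being truly early. The forecaster concluded that the transition state would be central. The forecaster also guessed a height for the barrier from these structures alone.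

I take the energy question now, and I fix the terms of it. Unless the sentence names something else, read every energy as electronic energy at ωB97X-D/def2-TZVP on geometries from B3LYP-D3(BJ)/def2-SVP in the gas phase and every barrier as measured from the minimum at the reactant end of the path.

The climb comes next. The calculation gives a 35.8 kcal/mol barrier at ωB97X-D/def2-TZVP//B3LYP-D3(BJ)/def2-SVP in the gas phase, in electronic energy, above the minimum at the reactant end of the path. The blind forecast of 33.0 kcal/mol for the barrier in electronic energy above the minimum at the reactant end of the path at ωB97X-D/def2-TZVP//B3LYP-D3(BJ)/def2-SVP in the gas phase was 2.8 kcal/mol too low.

I note the energy of the whole step as well: a -8.2 kcal/mol reaction energy at ωB97X-D/def2-TZVP//B3LYP-D3(BJ)/def2-SVP in the gas phase, in electronic energy, between the minima at the two ends of the path.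

That closes the energies. I turn to the geometry and take one bond at a time. The bridge is held at C9 by C9-C6 measuring 1.53 Å at the reactant end of the path. The optimised structure of the saddle point has C9-C6 measuring 1.75 Å at the transition state. The forecast of 2.05 Å for C9-C6 was 0.30 Å too long.

The other end of the bridge gets the same check. Here the path starts with C2-O4 measuring 1.45 Å at the reactant end of the path and arrives at C2-O4 measuring 2.22 Å at the transition state. The forecast of 2.15 Å for C2-O4 was 0.07 Å too short, which counts as a hit.

Lengths alone leave me short of the look of the saddle point, so I want a second measure. Charges are IAO charges and bond orders are Wiberg bond orders in the IAO basis, at B3LYP-D3(BJ)/def2-SVP.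

I begin with the two bonds that break. The bond order of C9-C6 at the transition state, 0.63, is larger than that of C2-O4, 0.25. In the ring I find a C9-C8 bond order of 1.25 at the transition state, a C3-C2 bond order of 1.42 and a C8-C3 bond order of 1.46. The bridge itself has an O4-C6 bond order of 1.48.

Now I ask how the change runs along the path. Along the path the bonds change in one stage. Along the path C9-C6 lags behind C2-O4. The pair comes with a synchronicity of 0.63 at the transition state.

One question remains: where the saddle point stands between the two ends. C9-C6 has made 33% of its change in bond order at the transition state. C2-O4 has made 72% of its change in bond order. On average the two breaking bonds stand at 53% of their change in bond order. The blind forecast that the transition state would be central holds: the saddle point is central.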